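`[C:3]([CH2:6][CH2:7]CN1C(=O)c2ccccc2C1=O)([NH:5][c:1]1c(Cl)cc(Cl)cc1)=[O:2]`

We put our finger on C3-N5, the bond that joins the carbonyl carbon to the amide nitrogen in this molecule: `[C:3]([CH2:6][CH2:7]CN1C(=O)c2ccccc2C1=O)([NH:5][c:1]1c(Cl)cc(Cl)cc1)=[O:2]`. No bond forms or breaks: this is a turn around the carbon-nitrogen bond of an N-aryl amide. On the carbonyl side, C3 carries O2 and a chain that runs through C6, C7 and a further methylene group to the nitrogen of a phthalimide. The source of both energies and geometries is a neural network potential, OrbMol v2. On the nitrogen side, N5 carries H5 and a benzene ring attached through C1, with one chlorine on the ring carbon beside C1 and another on the carbon opposite C1.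

The drawing leaves a good deal open, and we write the questions on the board. Which group on N5 faces O2 at each end of the motion? How do the groups on N5 stand halfway round? How far does C3-N5 stretch, and does N5 leave its plane? Does C3-O2 respond? Do the neighbouring bonds stay still? What does the whole turn cost?

We begin with the ends of the path. In the first minimum C1 stands on the side of O2, and in the second minimum H5 does. Now we follow the hydrogen. The torsion O2-C3-N5-H5 moves from about -175° through 58° at the saddle to about 10°. The aryl carbon takes its own route. The torsion O2-C3-N5-C1 reads -66° in the transition state, against about -5° in the first minimum and about 180° in the second minimum. At the saddle point both groups on N5 lean toward O2, one on each face of the carbonyl plane.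

We turn to the bond itself and its nitrogen. At the transition state C3-N5 is 1.46 Å; it is 1.37 Å in the first minimum and 1.37 Å in the second minimum. The sum of the three bond angles at N5 is 359° in the first minimum, about 335° in the transition structure and 359° in the second minimum. Just one of the two paths over the top was computed. Our eye moves across to the carbonyl. C3-O2 is 1.21 Å in the first minimum, 1.20 Å at the saddle point and 1.22 Å in the second minimum.

Then we look outward along the chain and the ring. C3-C6 turns as well on the way: the torsion O2-C3-C6-C7 is about 45° in the first minimum, -5° at the saddle and about 15° in the second minimum. The group joined through N5-C1 turns as well.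

That leaves the energies on the board. The zero is the starting minimum, in gas-phase electronic energy. The turn costs a barrier of 19.4 kcal/mol. The path was followed from a single starting conformer. The end lies 6.9 kcal/mol above the start, which leaves a return barrier of 12.5 kcal/mol. OrbMol v2 imitates ωB97M-V in def2-TZVPD.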